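`F[C:7]1=[CH:3][CH2:2][N:6]=[N:1][C@H:8]1c1ccccc1>>F/[C:7]([CH:3]=[CH2:2])=[CH:8]/c1ccccc1.[N:6]#[N:1]`

`CC[C:7]1=[CH:3][CH2:2][N:6]=[N:1][C@@H:8]1c1ccccc1>>CC/[C:7]([CH:3]=[CH2:2])=[CH:8]/c1ccccc1.[N:6]#[N:1]`

One class holds both reactions shown: taken from left to right as drawn, either one is a retro-Diels-Alder loss of dinitrogen from a 3,6-dihydropyridazine to a diene.

The two structures differ at one position: C7 carries a fluorine atom in the fluoro member and an ethyl group in the ethyl member. On the left-hand side of each reaction stands one molecule, a six-membered ring that holds two adjacent nitrogen atoms. On the right-hand side stand two molecules, an open-chain diene and dinitrogen. In both members, C2-N6 and C8-N1 are gone from the right-hand side, and the ring is open. N1-N6, a double bond on the left-hand side, is the triple bond of dinitrogen on the right-hand side. C2-C3 rises to a double bond, and so does C7-C8. C3-C7 drops to a single bond. The diene's carbon chain runs C2, C3, C7, C8. On both sides, the changed group is attached directly to C7, an atom whose bonds to C3 and C8 both change. On the left-hand side, C7 is bonded to C8, which bears N1, and C3 separates C7 from C2, which bears N6. On the right-hand side, C7 is an inner carbon of the diene.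

A difference of 1.0 kcal/mol or less is too close to call; above that, the lower reaction energy is the more negative or less positive one; the reaction energies compared come from the single level B3LYP-D3(BJ)/def2-SVP, for the gas phase; both reaction energies are defined alike: the difference between the separate, relaxed molecules of the two sides, with the left-hand side subtracted; the same structures, optimised at B3LYP-D3(BJ)/def2-SVP, are used for both kinds of energy, and the harmonic frequencies come from that level; in the free energies the temperature is 298.15 K and each molecule is an ideal gas at 1 atm; one molecule ends as two in both reactions: translation and rotation are gained at the cost of vibration, a gain of entropy that the free energy counts and the electronic energy does not.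

For the reaction energy in electronic energy the calculation returns -36.4 kcal/mol for the fluoro member and -31.8 kcal/mol for the ethyl member, so that the fluoro member lies 4.6 kcal/mol lower.

In free energy, -50.9 kcal/mol is computed as the reaction energy of the fluoro member, -46.6 kcal/mol as that of the ethyl member; the fluoro member's reaction energy is the lower of the two, by 4.3 kcal/mol.

On paper, the ethyl member's reaction forwards and the fluoro member's backwards add up to an exchange, whose energy is the ethyl member's reaction energy less the fluoro member's.

On going from electronic energy to free energy the reaction energy of the fluoro member shifts by -14.5 kcal/mol, the one of the ethyl member by -14.8 kcal/mol; the difference between the two changes by 0.3 kcal/mol, from +4.6 kcal/mol to +4.3 kcal/mol.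

Within the class (315 counted pairs from 253 reactions), 0.4 kcal/mol is the median size of a difference's change, 14.8 kcal/mol that of a reaction energy's shift; in eight pairs out of ten the change is 0.8 kcal/mol or less; 240 pairs can be ranked in electronic energy, and in free energy the ranking is unchanged in 216, reversed in none and lost, as too close, in 24; this pair is part of that count.

If the pair is a new one of this class, no correction is applied: the difference in electronic energy is taken over in free energy, and eight times out of ten that misses by 0.8 kcal/mol or less; the ranking is kept in 216 of 240 ranked pairs; for a single reaction energy the median shift is 14.8 kcal/mol, two times the difference's 0.4 kcal/mol or more; agreement between the two settings is counted; the accuracy of the harmonic treatment is a separate matter.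

In this pair the difference changes by 0.3 kcal/mol, within the rule's 0.8 kcal/mol; the ranking is the same both times: the fluoro member lies lower in electronic energy and in free energy.

How often such an estimate holds was counted on some computed cases of the class; for further cases it may hold less often.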